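The moving part is a single bond that joins a methoxyphenyl ring to a nitrogen heterocycle. Case A, `C[O:8][c:9]1ccc[cH:1][c:3]1-[c:10]1[c:4]2[cH:7]c(-c3cc(cnc3)C(=O)N(C)C)cnc2[nH][cH:2]1`, holds this bond as C3-C10, and case B, `[C:11](#N)[c:20]1c(N)nc(-c2cc(ccc2)NS(=O)(=O)C)[cH:17][c:12]1-[c:19]1[c:13](ccc[cH:18]1)[O:14]C`, holds it as C19-C12. In each the step is a turn about the bond between two aromatic rings, by way of the flat form. The methoxyphenyl ring is common to the pair, with C3 and C19 as its attachment carbons, and the difference at the axis lies in the partner ring. In case A, C10 belongs to the pyrrole ring of a fused pyrrolopyridine, and C2 stands between C10 and the ring nitrogen that carries a hydrogen. In case B, C12 belongs to an unfused pyridine ring, with C20, C12 and C17 as consecutive ring atoms. A neural network potential named OrbMol v2 provided the energies and structures. Each molecule is now taken in turn.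

Case A comes first. Around C3-C10 of case A, C4 belongs to a fused ring, C2 bears a hydrogen, C9 bears a methoxy group and C1 bears a hydrogen. The labels at the contact points belong to these neighbours: O8 is the methoxy oxygen on C9, H2 sits on C2, H1 sits on C1, and H7 sits on the pyridine carbon attached to C4. Going through the plane brings C9 of case A past C2 and C1 past C4. In the starting form the angle between the two ring planes of case A is about 35°, at the top of the barrier 1°, in the final form about 40°. At the top of the barrier, where C9 of case A meets C2, O8···H2 is down to 2.14 Å; at the top of the barrier, where C1 of case A meets C4, H1···H7 is down to 1.81 Å. The dihedral angle C9-C3-C10-C4 of case A measures 179° at the top of the barrier; C3-C10 of case A moves from 1.47 Å through 1.48 Å at the top of the barrier to 1.47 Å. The angle C1-C3-C10 of case A moves from 120° through 121° at the top of the barrier to 120°. Values are gas-phase electronic energy, counted from the starting form. This rotation crosses a barrier of 2.6 kcal/mol for case A. Each barrier comes from one starting conformer only. The end of case A lies at 0.1 kcal/mol against the start, which counts as level. The potential was fitted to ωB97M-V with def2-TZVPD.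

Case B follows. Next to the axis of case B, C20 bears a cyano group, C17 bears a hydrogen, C13 bears a methoxy group and C18 bears a hydrogen. Here O14 is the methoxy oxygen on C13, H17 sits on C17, H18 sits on C18, and C11 is the cyano carbon attached to C20. In the flat form of case B C13 lines up with C17, and C18 with C20. The twist of one ring against the other of case B reads 1° at the top of the barrier, against about 55° in the starting form and about 55° in the final form. Where C13 of case B passes C17, the nearest approach is O14···H17 at 1.95 Å; where C18 of case B passes C20, H18···C11 closes to 2.06 Å at the top of the barrier. The torsion C13-C19-C12-C20 of case B is -179° at the top of the barrier; in the starting form C19-C12 of case B is 1.48 Å, at the top of the barrier 1.50 Å, in the final form 1.48 Å. The angle C19-C12-C17 of case B moves from 121° through 122° at the top of the barrier to 121°. This rotation passes through a saddle point 8.9 kcal/mol above the start for case B. The end of case B lies at 0.2 kcal/mol against the start, which counts as level. The molecules differ in more than the groups next to the axis. Away from the axis, case A carries a second pyridine ring with a dimethylamide group on its fused system, whereas case B carries an amino group beside C20 and a phenyl ring with a methanesulfonamide group. Case B has the higher barrier, 6.3 kcal/mol above that of case A. That figure sets the two profiles side by side on the common zero of their starting forms. One transition state was found for each molecule, and others may exist.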